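`CCC[CH2:6][CH2:4][S@:9](C)=[O:7]>>CCC[CH:6]=[CH2:4].C[S:9][OH:7]`

`C[S@@:9](=[O:7])[CH2:4][CH2:6]C=O>>C[S:9][OH:7].O=C[CH:6]=[CH2:4]`

Read from left to right, both reactions drawn here are of one class: each is a sulfoxide syn elimination.

A single group separates the two structures: the propyl member carries a propyl chain on C6, and the formyl member carries a formyl group there. Each reactant is a sulfoxide in which S9 bears a methyl group, the oxygen O7 and the methylene carbon C4, with C4 bonded to C6. The propyl member starts from a methyl pentyl sulfoxide, the formyl member from an aldehyde with its sulfinyl group on the chain end. In both members, the H6-O7 bond forms, the H6-C6 bond breaks and the C4-S9 bond breaks, C6-C4 rises to a double bond, and S9-O7 drops to a single bond. The varied group therefore stands directly on C6, an atom that loses a bond to H6. Both members give methanesulfenic acid, with the former H6 on O7. The alkene is pentene in the propyl member and propenal in the formyl member.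

The zero of both barriers is the reactant at its lowest located minimum; each structure is the one optimised at B3LYP-D3(BJ)/def2-SVP, whatever the level of its energy; a gap is called only where it is larger than 1.0 kcal/mol; all barriers here are electronic energies in the gas phase.

At B3LYP-D3(BJ)/def2-SVP, the propyl member has a barrier of 25.3 kcal/mol and the formyl member one of 13.7 kcal/mol; the formyl member's is the lower by 11.6 kcal/mol.

For the propyl member the barrier at B3LYP-D3(BJ)/def2-TZVP is 31.0 kcal/mol, for the formyl member it is 19.6 kcal/mol, a gap of 11.4 kcal/mol with the formyl member as the lower.

The change from B3LYP-D3(BJ)/def2-SVP to B3LYP-D3(BJ)/def2-TZVP moves the propyl member's barrier by +5.7 kcal/mol and the formyl member's by +5.9 kcal/mol: the gap (the formyl member's barrier less the propyl member's) goes from -11.6 kcal/mol to -11.4 kcal/mol and so moves by 0.2 kcal/mol.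

For the 74 pairs counted in this class, which 69 reactions make up, the same change of level moves a barrier by 6.2 kcal/mol in the median and a pair's gap by 0.7 kcal/mol, sizes without sign; eight of ten gaps move by 1.5 kcal/mol or less; 59 of the pairs have a gap that is called at B3LYP-D3(BJ)/def2-SVP: at B3LYP-D3(BJ)/def2-TZVP the order is kept in 54 of these, turned round in none and too close to call in 5; this pair is one of those counted.

When a further pair of the class is taken up, what the gap is at B3LYP-D3(BJ)/def2-SVP serves as the estimate at B3LYP-D3(BJ)/def2-TZVP, and eight of ten stay within 1.5 kcal/mol of that; a barrier by itself moves by 6.2 kcal/mol in the median, at least twice as far as a gap (0.7 kcal/mol); what is counted is what the change of level does to a pair's gap, not the error of either level.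

The gap of this pair moves by 0.2 kcal/mol, which lies within the 1.5 kcal/mol that covers eight cases of ten; the formyl member has the lower barrier at B3LYP-D3(BJ)/def2-SVP and at B3LYP-D3(BJ)/def2-TZVP alike: the order holds.

How often such an estimate holds was counted on some computed cases of the class; for further cases it may hold less often.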